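Bonds to make in `[CH2:7]=[N+:1]=[N-:5].C[C:8]1=[CH:4]C(=O)OC1=O>>C[C@:8]12C(=O)OC(=O)[C@H:4]1[N:5]=[N:1][CH2:7]2`: C7-C8 and N5-C4. The step drawn here, read from left to right, is a 1,3-dipolar cycloaddition of a diazo compound to an alkene.

Note to self, left side of the arrow. The diazo partner is diazomethane, `[CH2:7]=[N+:1]=[N-:5]`: a chain of three heavy atoms, C7, N1 and N5. C7 is the methylene end and carries two hydrogens. N1 is the middle atom and has the formal positive charge. N5 is the terminal nitrogen, with the formal negative charge and nothing else attached. The alkene partner is citraconic anhydride, `C[C:8]1=[CH:4]C(=O)OC1=O`, a ring of five atoms: C8, C4, two carbonyl carbons and the ring oxygen between those two. The two alkene carbons are different as drawn. C8 carries the methyl group and one carbonyl carbon of the anhydride; C4 carries a hydrogen and the other carbonyl carbon.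

The pairing as drawn: the methylene end C7 bonds to the methyl-bearing C8, and the terminal nitrogen N5 bonds to the hydrogen-bearing C4. No bond breaks outright. C7-N1 drops to a single bond. C8-C4 drops to a single bond. N1-N5 is drawn as a double bond on both sides of the arrow.

New in the product, `C[C@@:8]12[CH2:7][N:1]=[N:5][C@@H:4]1C(=O)OC2=O`: a five-membered ring of C7, C8, C4, N5 and N1, fused to the anhydride ring along C8-C4. C8 now bears the methyl group, its carbonyl carbon, C4 and C7, with no hydrogen on it. C4 bears its hydrogen, its carbonyl carbon, C8 and N5. Both are stereocentres as drawn.

Gas phase, electronic energies, barriers from the separated molecules; the geometries come from B3LYP-D3(BJ)/def2-SVP. At M06-2X/def2-TZVP this step's barrier is 12.4 kcal/mol, at ωB97M-V/def2-TZVP 11.2 kcal/mol: a move by -1.2 kcal/mol. That move has a median of -1.5 kcal/mol in its class (633 steps computed alike) and runs from -2.0 kcal/mol to -0.9 kcal/mol in eight of ten: this step lies inside that span. For a next step of this class computed alike: add the class's median to the barrier at M06-2X/def2-TZVP and allow for 0.6 kcal/mol: so near the sum came to the barrier at ωB97M-V/def2-TZVP in eight of ten or more of these steps. For this step the sum is 10.9 kcal/mol and the barrier at ωB97M-V/def2-TZVP 11.2 kcal/mol: 0.3 kcal/mol apart, within the allowance.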